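`C[B:6](C)[CH2:4][C:9](CC#N)=[O:3]`

What is the barrier of the step below, given that one and the same saddle point can be quoted as several different numbers? In the reactant, the boron atom B6 carries two methyl groups and is bonded to the methylene carbon C4. C4 is bonded to the carbonyl carbon C9, which holds O3 and a second methylene group that ends in the cyano group. The reaction as drawn is `C[B:6](C)[CH2:4][C:9](CC#N)=[O:3]>>C[B:6](C)[O:3][C:9](CC#N)=[CH2:4]`. B6-O3 forms and B6-C4 breaks. In the same step, C4-C9 rises to a double bond and C9-O3 drops to a single bond. As drawn, from left to right, this step is a 1,3-shift of boron from carbon to oxygen in an alpha-boryl ketone.

Three questions are open. How high is the saddle point between these two structures? Where does that number stand in each kind of energy? Where does the step end?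

What follows is electronic energy at ωB97M-V/def2-TZVP on geometries from B3LYP-D3(BJ)/def2-SVP in the gas phase wherever nothing else is named, with each barrier counted from the reactant at its lowest located minimum. For this shift of boron, the calculation finds a barrier in electronic energy above the reactant at its lowest located minimum at ωB97M-V/def2-TZVP//B3LYP-D3(BJ)/def2-SVP in the gas phase that comes to 13.4 kcal/mol.

Zero-point energy is the next term to bring in, and with it the step has a barrier in electronic energy with zero-point energy above the reactant at its lowest located minimum at ωB97M-V/def2-TZVP//B3LYP-D3(BJ)/def2-SVP in the gas phase that comes to 13.1 kcal/mol. Enthalpy is the term after that. The enthalpy of activation is the difference in enthalpy between the transition state and the reactant, the heat that must go in to reach the saddle point at constant pressure. For this step, the computed value is a barrier in enthalpy above the reactant at its lowest located minimum at ωB97M-V/def2-TZVP//B3LYP-D3(BJ)/def2-SVP in the gas phase that comes to 12.5 kcal/mol.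

Free energy comes next, and here the step has a barrier in free energy (harmonic, 1 atm) above the reactant at its lowest located minimum at ωB97M-V/def2-TZVP//B3LYP-D3(BJ)/def2-SVP in the gas phase that comes to 14.2 kcal/mol. Going from electronic energy to free energy (harmonic, 1 atm) at B3LYP-D3(BJ)/def2-SVP in the gas phase moves the barrier, counted from the reactant at its lowest located minimum, by 0.8 kcal/mol, which counts as about the same.

The treatment of the low modes is a further setting, and the calculation places the step at a barrier in free energy (low modes after Grimme, 1 atm) above the reactant at its lowest located minimum at ωB97M-V/def2-TZVP//B3LYP-D3(BJ)/def2-SVP in the gas phase that comes to 13.8 kcal/mol.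

The standard state is the last setting. With the harmonic treatment, the other standard state gives a barrier in free energy (harmonic, 1 M) above the reactant at its lowest located minimum at ωB97M-V/def2-TZVP//B3LYP-D3(BJ)/def2-SVP in the gas phase that comes to 14.2 kcal/mol. With the low modes after Grimme, it gives a barrier in free energy (low modes after Grimme, 1 M) above the reactant at its lowest located minimum at ωB97M-V/def2-TZVP//B3LYP-D3(BJ)/def2-SVP in the gas phase that comes to 13.8 kcal/mol.

Where does the step lead once the saddle point is passed and boron is bonded to O3? The step has a reaction energy of -18.7 kcal/mol in electronic energy between the minima at the two ends of the path at ωB97M-V/def2-TZVP//B3LYP-D3(BJ)/def2-SVP in the gas phase. It also shows a reaction energy of -19.4 kcal/mol in electronic energy between the minima at the two ends of the path at B3LYP-D3(BJ)/def2-SVP in the gas phase.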